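Begin at the reactant end of the path, before any bond has started to change. You have two partners there, and the whole step reads `C[C:1]#[N+:6][O-:2].c1coc([CH:4]=[S:8])n1>>C[C:1]1=[N:6][O:2][C@@H:4](c2ncco2)[S:8]1`. The step drawn here, read from left to right, is a 1,3-dipolar cycloaddition of a nitrile oxide to a thiocarbonyl group.

What do you see on the left? Take the nitrile oxide, `C[C:1]#[N+:6][O-:2]`. Its reacting chain runs through three labelled atoms: C1, N6 and O2. C1 carries a methyl group and is drawn with a triple bond to N6. N6 bears a formal positive charge, and O2, at the end of the chain, bears a formal negative charge. So the two ends of this chain are C1 and O2.

Now the partner, `[S:8]=[CH:4]c1ncco1`. What is it? A thioaldehyde: C4 carries one hydrogen and is drawn with a double bond to S8. The other substituent on C4 is an oxazole ring, joined through the ring carbon that stands between the ring oxygen and the ring nitrogen. That puts the ring oxygen and the ring nitrogen each two bonds from C4. S8 carries nothing but its bond to C4.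

Which bonds have to change? Two new bonds form. C1-S8 forms between the carbon end of the nitrile oxide and the sulfur, and O2-C4 forms between its oxygen end and the thiocarbonyl carbon. C1-N6 drops to a double bond, and S8-C4 drops to a single bond. N6-O2 is drawn as a single bond on both sides of the arrow.

Where does that leave you at the product end? The product, `C[C:1]1=[N:6][O:2][C@@H:4](c2ncco2)[S:8]1`, has a new ring of five atoms, running C1, N6, O2, C4, S8. The formal charges on N6 and O2 are gone. C1 still carries the methyl group, and it now has its double bond to N6 and a single bond to S8. C4 carries four different substituents: the hydrogen, the oxazole ring, O2 and S8. It is drawn as a stereocentre. The bonds of the oxazole ring stay as drawn.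

And between the two ends? At the saddle point, the reacting atoms C1, N6, O2, C4 and S8 form a ring of five atoms.

A bond's progress is the share made of its change in Wiberg bond order from end to end of the path; the energies, electronic, in the gas phase, at B3LYP-D3(BJ)/def2-SVP, count from the complex of the two partners. The barrier comes to 7.1 kcal/mol, the reaction energy to -26.5 kcal/mol. The saddle point has C1-S8 at 2.37 Å (bond order 0.31) and O2-C4 at 2.40 Å (bond order 0.19). 25%: so far, on the mean, the two forming bonds have come at the saddle point; over 64 steps of the class, computed alike, the median is 23%, and the middle eight tenths run from 18% to 24%: this step lies at the upper edge of that span, within a point of its end. Cut in two at their median reaction energy, -35.4 kcal/mol, these steps part so: the more downhill half has its saddle points at a median of 20%, the other half at 24%: in this class the bonds have come less far at the saddle points of the more downhill steps; this step is of the less downhill half. Its class beside two others computed alike, in the order of their median reaction energies; each gives that median and the median of how far the bonds have come at the saddle points: this step's own class, 64 steps: -35.4 kcal/mol, 23%; 34 steps of the kind a Diels-Alder reaction of a 2-pyrone with an alkene: -13.6 kcal/mol, 40%; 53 steps of the kind a 1,3-dipolar cycloaddition of a diazo compound to a nitrile: -10.0 kcal/mol, 33%. Eight of ten or more of the steps of this step's class keep within 5 points of its median; allow for as much on a next step of the class; less far the more downhill that next step is. On the same geometries the more reliable ωB97M-V/def2-TZVP gives this step a reaction energy of -38.3 kcal/mol. At ωB97M-V/def2-TZVP the median reaction energy for this step's class would be about -45 kcal/mol in place of -35.4 kcal/mol. At ωB97M-V/def2-TZVP the median reaction energy for the Diels-Alder reaction of a 2-pyrone with an alkene would be about -21 kcal/mol in place of -13.6 kcal/mol.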